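Start with what the drawing can vouch for. The partner `[S:9]=[C:1]1CCCC1` is a five-membered ring of carbons, and one of them carries a sulfur through a double bond. That carbon is C1, flanked by two ring methylene groups, and the sulfur is S9, which bears nothing else. In `[CH2:8]=[CH:6][CH:4]=[CH2:3]` the ends C8 and C3 are plain methylene ends, and each is joined to an inner carbon, C6 or C4, that carries one hydrogen. The step as drawn is `[CH2:8]=[CH:6][CH:4]=[CH2:3].C1CC[C:1](=[S:9])C1>>C1CC[C:1]2(C1)[CH2:8][CH:6]=[CH:4][CH2:3][S:9]2`. The step drawn here, read from left to right, is a hetero-Diels-Alder reaction of a diene with a thiocarbonyl compound. Two bonds form, C8-C1 and C3-S9. C6-C4 gains double-bond character, and C8-C6, C4-C3 and C1-S9 drop to single bonds. The product's six-membered ring, which contains the sulfur, shares one carbon with the five-membered ring.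

What has to be known now? Which number deserves the name barrier? How far does it move with the kind of energy, and how far with the level of theory? Any number needs a convention: unless the sentence names something else, read every energy as electronic energy at ωB97M-V/def2-TZVP on geometries from B3LYP-D3(BJ)/def2-SVP in the gas phase and every barrier as measured from the separated molecules. For the saddle point between these structures, the calculation gives a barrier that comes to 16.6 kcal/mol above the separated molecules, in electronic energy at ωB97M-V/def2-TZVP//B3LYP-D3(BJ)/def2-SVP in the gas phase.

What do the vibrations do to that? The first correction brings a barrier that comes to 18.5 kcal/mol above the separated molecules, in electronic energy with zero-point energy at ωB97M-V/def2-TZVP//B3LYP-D3(BJ)/def2-SVP in the gas phase. The next kind of energy brings a barrier that comes to 17.7 kcal/mol above the separated molecules, in enthalpy at ωB97M-V/def2-TZVP//B3LYP-D3(BJ)/def2-SVP in the gas phase. A sceptic then asks for the free energy, and the answer is a barrier that comes to 30.4 kcal/mol above the separated molecules, in free energy (harmonic, 1 atm) at ωB97M-V/def2-TZVP//B3LYP-D3(BJ)/def2-SVP in the gas phase.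

Does that depend on how soft vibrations are handled? The treatment of low modes after Grimme places each vibration's entropy between that of a harmonic oscillator and that of a free rotor, nearer the rotor the softer the vibration, while zero-point energy and enthalpy stay harmonic. Applied here, it brings a barrier that comes to 31.0 kcal/mol above the separated molecules, in free energy (low modes after Grimme, 1 atm) at ωB97M-V/def2-TZVP//B3LYP-D3(BJ)/def2-SVP in the gas phase.

The standard state remains open. Changing it brings a barrier that comes to 28.5 kcal/mol above the separated molecules, in free energy (harmonic, 1 M) at ωB97M-V/def2-TZVP//B3LYP-D3(BJ)/def2-SVP in the gas phase. The same change on the Grimme number brings a barrier that comes to 29.1 kcal/mol above the separated molecules, in free energy (low modes after Grimme, 1 M) at ωB97M-V/def2-TZVP//B3LYP-D3(BJ)/def2-SVP in the gas phase.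

So far one method has carried the argument. What do others make of the same geometries? With the saddle point and the minima on both sides kept as optimised at B3LYP-D3(BJ)/def2-SVP, the barrier in electronic energy above the separated molecules in the gas phase comes to 10.2 kcal/mol at B3LYP-D3(BJ)/def2-SVP, 20.5 kcal/mol at B3LYP/6-31G(d), 13.4 kcal/mol at B3LYP-D3(BJ)/def2-TZVP, 15.4 kcal/mol at M06-2X/def2-TZVP and 16.6 kcal/mol at ωB97M-V/def2-TZVP.

How far does each stand from the geometries' own level? With B3LYP-D3(BJ)/def2-SVP as the reference, B3LYP/6-31G(d)//B3LYP-D3(BJ)/def2-SVP gives a barrier, counted from the separated molecules, that is 10.3 kcal/mol higher, in electronic energy in the gas phase. In the same comparison, with B3LYP-D3(BJ)/def2-SVP as the reference, B3LYP-D3(BJ)/def2-TZVP//B3LYP-D3(BJ)/def2-SVP gives a barrier, counted from the separated molecules, that is 3.2 kcal/mol higher, in electronic energy in the gas phase. Likewise, with B3LYP-D3(BJ)/def2-SVP as the reference, M06-2X/def2-TZVP//B3LYP-D3(BJ)/def2-SVP gives a barrier, counted from the separated molecules, that is 5.2 kcal/mol higher, in electronic energy in the gas phase.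

Where does the step lead? The path shows a reaction energy of -29.5 kcal/mol between the minima at the two ends of the path, in electronic energy at B3LYP-D3(BJ)/def2-SVP in the gas phase. The step ends with a reaction energy of -33.3 kcal/mol between the minima at the two ends of the path, in electronic energy at ωB97M-V/def2-TZVP//B3LYP-D3(BJ)/def2-SVP in the gas phase.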